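Which bonds have to be made and which broken in `C[C:1](C)(C[CH:4]=O)[CH:7]=O>>C[C:1]1(C)C[C:4]1=O.O=[CH2:7]`? Read the labels with me: C7-H4 and C1-C4 form, C4-H4 and C1-C7 break. What does that mean for the molecule? You start with two aldehyde groups. C7 sits directly on C1, which also carries two methyl groups, and C4 is joined to C1 through a methylene carbon. H4 passes from C4 to C7, and C7 departs with it as `[CH2:7]=O`. The new bond C1-C4 closes a ring of three carbon atoms, and that ring with its ketone group is `C[C:1]1(C)C[C:4]1=O`. At the saddle point, the reacting atoms C1, C4, H4 and C7 form a ring of four atoms.

Two questions are open now. How high is the barrier, and how far does its number differ from level to level? The saddle point and the minima on both sides were optimised at B3LYP-D3(BJ)/def2-SVP in gas phase, and every other level you meet today is a single point on those geometries. The level is B3LYP-D3(BJ)/def2-SVP in the gas phase and the energies are given in electronic energy, unless something else is named; a barrier is counted from the minimum at the reactant end of the path.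

Start with the level that produced the geometries. The calculation gives a barrier of 87.6 kcal/mol in electronic energy above the minimum at the reactant end of the path at B3LYP-D3(BJ)/def2-SVP in the gas phase. And the other end of the path? There you read a reaction energy of 40.9 kcal/mol in electronic energy between the minima at the two ends of the path at B3LYP-D3(BJ)/def2-SVP in the gas phase.

Now take B3LYP/def2-SVP. For the climb, this single point has a barrier of 87.5 kcal/mol in electronic energy above the minimum at the reactant end of the path at B3LYP/def2-SVP//B3LYP-D3(BJ)/def2-SVP in the gas phase. For the whole step, you get a reaction energy of 38.7 kcal/mol in electronic energy between the minima at the two ends of the path at B3LYP/def2-SVP//B3LYP-D3(BJ)/def2-SVP in the gas phase. What is the shift? Set against B3LYP-D3(BJ)/def2-SVP, B3LYP/def2-SVP//B3LYP-D3(BJ)/def2-SVP moves the barrier, counted from the minimum at the reactant end of the path, by 0.1 kcal/mol, which counts as about the same, both in electronic energy in the gas phase.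

Turn to M06-2X/def2-TZVP. The climb comes out as a barrier of 92.8 kcal/mol in electronic energy above the minimum at the reactant end of the path at M06-2X/def2-TZVP//B3LYP-D3(BJ)/def2-SVP in the gas phase. Beside it stands a reaction energy of 40.9 kcal/mol in electronic energy between the minima at the two ends of the path at M06-2X/def2-TZVP//B3LYP-D3(BJ)/def2-SVP in the gas phase. And the shift here? Set against B3LYP-D3(BJ)/def2-SVP, M06-2X/def2-TZVP//B3LYP-D3(BJ)/def2-SVP raises the barrier, counted from the minimum at the reactant end of the path, by 5.2 kcal/mol, both in electronic energy in the gas phase.

One more single point remains, and here you find a barrier of 94.4 kcal/mol in electronic energy above the minimum at the reactant end of the path at ωB97M-V/def2-TZVP//B3LYP-D3(BJ)/def2-SVP in the gas phase. The step as a whole carries a reaction energy of 42.0 kcal/mol in electronic energy between the minima at the two ends of the path at ωB97M-V/def2-TZVP//B3LYP-D3(BJ)/def2-SVP in the gas phase. One last question: what is the shift at this level? Set against B3LYP-D3(BJ)/def2-SVP, ωB97M-V/def2-TZVP//B3LYP-D3(BJ)/def2-SVP raises the barrier, counted from the minimum at the reactant end of the path, by 6.8 kcal/mol, both in electronic energy in the gas phase.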